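A: Read the reactant as drawn, `[H]/[O+:9]=[C-:7]/[CH2:1]CC`. C7 carries a formal negative charge and is joined by a double bond to O9, which carries a formal positive charge and its own hydrogen. On the other side C7 is bonded to C1, and C1 holds H1, a second hydrogen and an ethyl group.

B: And the product?

A: `CC/[CH:1]=[CH:7]/[OH:9]`. The former H1 now stands on C7. O9 is a plain hydroxyl oxygen, and both formal charges are gone.

B: Then name the bonds.

A: C1-H1 breaks and C7-H1 forms. C7-C1 rises to a double bond, and C7-O9 drops to a single bond. The hydrogen moves from one carbon to its direct neighbour.

B: What does that make of the saddle point?

A: C1, H1 and C7 form a three-membered ring of reacting atoms there. O9 is outside that ring, bonded to C7, so one changing bond is outside it too.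

B: Where do the geometries come from?

A: The saddle point and the minima on both sides were optimised once, and every other level is a single point on those structures. As for conventions, the level is B3LYP-D3(BJ)/def2-SVP in the gas phase and the energies are given in electronic energy, unless something else is named; a barrier is counted from the minimum at the reactant end of the path.

B: How high is the climb for H1 at the geometry's own level?

A: The optimisation yields a barrier in electronic energy above the minimum at the reactant end of the path at B3LYP-D3(BJ)/def2-SVP in the gas phase that comes to 21.1 kcal/mol.

B: And the energy between the two ends of the path?

A: The enol end lies at a reaction energy in electronic energy between the minima at the two ends of the path at B3LYP-D3(BJ)/def2-SVP in the gas phase that comes to -41.7 kcal/mol.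

B: Next, the level whose name differs only by the missing dispersion term. What does it give?

A: The single points there lead to a barrier in electronic energy above the minimum at the reactant end of the path at B3LYP/def2-SVP//B3LYP-D3(BJ)/def2-SVP in the gas phase that comes to 20.8 kcal/mol. Against the geometry's own level, going from B3LYP-D3(BJ)/def2-SVP to B3LYP/def2-SVP//B3LYP-D3(BJ)/def2-SVP, in electronic energy in the gas phase, moves the barrier, counted from the minimum at the reactant end of the path, by 0.3 kcal/mol, which counts as about the same.

B: Its reaction energy?

A: The calculation finds a reaction energy in electronic energy between the minima at the two ends of the path at B3LYP/def2-SVP//B3LYP-D3(BJ)/def2-SVP in the gas phase that comes to -41.9 kcal/mol.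

B: That leaves the third level. Barrier?

A: On those structures it comes out as a barrier in electronic energy above the minimum at the reactant end of the path at ωB97M-V/def2-TZVP//B3LYP-D3(BJ)/def2-SVP in the gas phase that comes to 21.6 kcal/mol.

B: Reaction energy?

A: The two minima are separated by a reaction energy in electronic energy between the minima at the two ends of the path at ωB97M-V/def2-TZVP//B3LYP-D3(BJ)/def2-SVP in the gas phase that comes to -38.7 kcal/mol.

B: And how does its barrier stand against the starting one?

A: For this saddle point, going from B3LYP-D3(BJ)/def2-SVP to ωB97M-V/def2-TZVP//B3LYP-D3(BJ)/def2-SVP, in electronic energy in the gas phase, moves the barrier, counted from the minimum at the reactant end of the path, by 0.5 kcal/mol, which counts as about the same.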